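On seeing `[CH2:1]=[CH:9][O:6][CH2:2]/[CH:3]=[CH:4]/c1ccc(Cl)cc1` beside `[CH2:2]=[CH:3][C@H:4]([CH2:1][CH:9]=[O:6])c1ccc(Cl)cc1`, the forecaster thought of a sigmatropic shift through a ring of six reacting atoms, in one stroke and with no intermediate. What has to change can be read from the drawings. O6-C2 breaks. C1-C4 forms. C9-O6 rises to a double bond and so does C2-C3, while C1-C9 drops to a single bond and so does C3-C4. The chlorophenyl ring stands on C4, the chlorine at the far end of that ring.

How high would the climb be? The ring was to be a boat, and the forecaster reasoned that eclipsing around the ring would cost energy. It also expected the vinyl and allyl fragments to repel each other, so that the barrier should exceed that of a chair. Against this, the forecaster argued that the aryl group could steady radical-like character growing at C4, which would give some of the cost back. The chlorine was thought to be a remote and weak perturbation.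

How long would the two bonds be at the top? The forecaster reasoned that the oxygen should let the carbon-oxygen bond stretch while the carbon-carbon contact would still be long. The aryl group on C4 was expected to push the same way and to lengthen the forming bond. And where on the path would the top lie? The forecaster pictured it midway between the two ends.

What must be known before any of this can be weighed? To begin with, whether the saddle point is the right kind of point. The optimised structure has a single imaginary frequency of 364i cm-1, and the reacting atoms form a ring of six atoms in a boat shape. What does that mode move? In it, of the stretching of the two forming and breaking bonds in the imaginary mode, O6-C2 makes up 62%, and of the stretching of the two forming and breaking bonds in the imaginary mode, C1-C4 makes up 38%.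

Next, the geometry. How much room is there for the new bond? The contact ends as a C1-C4 distance of 1.55 Å at the product end of the path. At the top, the search located a C1-C4 distance of 2.47 Å at the transition state. On this contact, the forecast of 2.40 Å for C1-C4 came out 0.07 Å too short, which counts as a hit. And the bond to oxygen? It starts as an O6-C2 distance of 1.42 Å at the reactant end of the path. The saddle point shows an O6-C2 distance of 2.06 Å at the transition state. The forecast of 1.97 Å for O6-C2 came out 0.09 Å too short, which counts as a hit.

Distances alone do not tell how much bonding is left, so a measure of bonding is needed; by bond order is meant the Wiberg bond order in the IAO basis, by charge the IAO charge, at B3LYP-D3(BJ)/def2-SVP. The population analysis yields a C1-C4 bond order of 0.26 at the transition state and an O6-C2 bond order of 0.33. What of the other bonds of the ring? The analysis assigns them a C9-O6 bond order of 1.45, a C2-C3 bond order of 1.48 and a C1-C9 bond order of 1.50, and there is a C3-C4 bond order of 1.43. Set against the ends of the path, O6-C2 has made 66% of its change in bond order, whereas C1-C4 has made 27% of its change in bond order. The same count yields a synchronicity of 0.59 at the transition state, and the path has a single stage.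

Does charge move as the bond to oxygen opens? The reactant has O6 with a charge of -0.33 e at the reactant end of the path, to be set beside O6 with a charge of -0.43 e at the transition state. For the carbon it leaves, there is C2 with a charge of -0.04 e at the reactant end of the path and then C2 with a charge of -0.14 e at the transition state.

Where, then, does the top stand between the two ends? For that question, the two forming and breaking bonds have made 46% of their change in bond order on average. As to position, the blind forecast that the transition state would be central holds: this is a central transition state.

Only the energies remain, and they need a convention: the level is ωB97M-V/def2-TZVP//B3LYP-D3(BJ)/def2-SVP in the gas phase and the energies are given in electronic energy, unless something else is named; a barrier is counted from the minimum at the reactant end of the path. What does the whole step release or cost? From end to end the calculation finds a reaction energy in electronic energy between the minima at the two ends of the path at ωB97M-V/def2-TZVP//B3LYP-D3(BJ)/def2-SVP in the gas phase that comes to -13.2 kcal/mol. How high is the top of the boat path? The climb comes out as a barrier in electronic energy above the minimum at the reactant end of the path at ωB97M-V/def2-TZVP//B3LYP-D3(BJ)/def2-SVP in the gas phase that comes to 37.1 kcal/mol. For the height, the blind forecast of 31.0 kcal/mol for the barrier in electronic energy above the minimum at the reactant end of the path at ωB97M-V/def2-TZVP//B3LYP-D3(BJ)/def2-SVP in the gas phase came out 6.1 kcal/mol too low.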